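The bonds that have to be made and broken can all be read from the labelled reaction `CCO[C@H:2]1[O:4][O:9][O:8][C@@H:7]1C>>C[CH:7]=[O:8].CCO/[CH:2]=[O+:4]/[O-:9]`. As drawn, from left to right, this step is a cycloreversion of a primary ozonide to a carbonyl oxide and a carbonyl compound.

What is the reactant? The structure `CCO[C@H:2]1[O:4][O:9][O:8][C@@H:7]1C` holds a ring of five atoms: two carbons, C2 and C7, and three oxygens in a row, O4, O9 and O8. Going round the ring, C2 is bonded to O4, O4 to O9, O9 to O8, O8 to C7, and C7 back to C2. The two carbons are therefore neighbours, and the chain of oxygens links them the other way round the ring.

Which bonds break? C2-C7 breaks. O9-O8 breaks. These two bonds share no atom, and losing both cuts the ring into two fragments: one holds C7 and O8, the other holds C2, O4 and O9. No new bond joins atoms that were apart in the reactant.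

Which bonds change their order? C2-O4 rises to a double bond. O8-C7 rises to a double bond.

What are the two products? The structure `C[CH:7]=[O:8]` is acetaldehyde, with C7 doubly bonded to O8. The structure `CCO/[CH:2]=[O+:4]/[O-:9]` is the carbonyl oxide, with C2 doubly bonded to O4. O4 carries a formal positive charge and stays singly bonded to O9, which now ends the chain and carries a formal negative charge. The two formal charges cancel, and the carbonyl oxide is neutral overall.

What do the reacting atoms bear? C2 carries a hydrogen and an ethoxy group, bonded through its oxygen. C7 carries a hydrogen and a methyl group. The three ring oxygens carry no substituents. Both ring carbons are drawn with a defined configuration, and neither product has a stereocentre. As drawn, the ethoxy group stays on C2 and ends up on the carbonyl oxide, while the methyl group stays on C7 and ends up on acetaldehyde.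

How far have the two breaking bonds come at the saddle point, and where does this step stand among its class?

A bond's progress is the share made of its change in Wiberg bond order from end to end of the path; the energies, electronic, in the gas phase, at B3LYP-D3(BJ)/def2-SVP, count from the minimum at the reactant end of the path. This step's barrier is 15.1 kcal/mol and its reaction energy -16.7 kcal/mol. The saddle point in numbers: C2-C7 1.88 Å (bond order 0.51) and O9-O8 2.01 Å (bond order 0.39). The 32 steps of its class, computed alike, have a median of 54% for how far the two breaking bonds have come at the saddle point, and eight of ten lie between 53% and 58%; here it is 53% on the mean: this step lies at the lower edge of that span. These steps split at their median reaction energy, -10.1 kcal/mol: the more downhill half has its saddle points at a median of 54%, the other half at 56%: in this class the bonds have come less far at the saddle points of the more downhill steps; this step is of the more downhill half. Three classes, computed alike and ordered by their median reaction energies, each with that median and, behind it, the median of how far the bonds have come at its saddle points: an epoxidation of an alkene by a peracid (the Prilezhaev reaction), 120 steps: -52.6 kcal/mol, 28%; this step's class, 32 steps: -10.1 kcal/mol, 54%; a retro-hetero-Diels-Alder loss of carbon dioxide from a 3,6-dihydro-2-pyranone to a diene, 409 steps: -0.4 kcal/mol, 53%. Over the steps of this step's class the bond in C2-C7's place is the further along at the saddle point in 0 of every 100, the one in O9-O8's place in 91; in 9 the two are level or no call can be made; in this step O9-O8 is the further along.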